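The step drawn as `C1C[N+:8]([O-:6])=[CH:7]C1.C/[CH:4]=[CH:9]/[N+](=O)[O-]>>C[C@H:4]1[C@H:7]2CCC[N:8]2[O:6][C@@H:9]1[N+](=O)[O-]` needs two new bonds, C7-C4 and O6-C9. Nothing in the drawing is cut apart outright: C7-N8 drops to a single bond, and C4-C9 drops to a single bond. The methyl group stands on C4 and the nitro group on C9. The new ring holds C4, C7, N8, O6 and C9, five atoms in all.

As drawn, from left to right, this step is a 1,3-dipolar cycloaddition of a nitrone to an alkene. The transition state at hand is the exo one.

How high is that saddle point above the two starting molecules? And is there one number for it, or several, each true of the same structure?

Here the level is ωB97M-V/def2-TZVP//B3LYP-D3(BJ)/def2-SVP in the gas phase, energies are told in electronic energy and a barrier is measured from the separated molecules, save where something else is named. On that footing the calculation finds a barrier of 10.3 kcal/mol at ωB97M-V/def2-TZVP//B3LYP-D3(BJ)/def2-SVP in the gas phase, in electronic energy, above the separated molecules.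

What becomes of this height once the vibrations of the molecules enter through their zero-point term? The saddle point then stands at a barrier of 12.1 kcal/mol at ωB97M-V/def2-TZVP//B3LYP-D3(BJ)/def2-SVP in the gas phase, in electronic energy with zero-point energy, above the separated molecules.

The enthalpy of activation is the difference in enthalpy between the saddle point and the separated molecules, the heat that has to be taken up at constant pressure to reach the transition state. In this kind of energy the climb comes out as a barrier of 11.3 kcal/mol at ωB97M-V/def2-TZVP//B3LYP-D3(BJ)/def2-SVP in the gas phase, in enthalpy, above the separated molecules.

What happens once free energy takes the place of enthalpy? With the harmonic treatment, the step shows a barrier of 25.5 kcal/mol at ωB97M-V/def2-TZVP//B3LYP-D3(BJ)/def2-SVP in the gas phase, in free energy (harmonic, 1 atm), above the separated molecules.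

Does the treatment of the low modes move that figure? The other treatment puts the step at a barrier of 25.8 kcal/mol at ωB97M-V/def2-TZVP//B3LYP-D3(BJ)/def2-SVP in the gas phase, in free energy (low modes after Grimme, 1 atm), above the separated molecules. The same change of kind can be told as a shift, and there the barrier, counted from the separated molecules, rises by 15.5 kcal/mol when free energy (low modes after Grimme, 1 atm) takes the place of electronic energy at B3LYP-D3(BJ)/def2-SVP in the gas phase.

One choice remains, the standard state. For the harmonic treatment, the step now shows a barrier of 23.6 kcal/mol at ωB97M-V/def2-TZVP//B3LYP-D3(BJ)/def2-SVP in the gas phase, in free energy (harmonic, 1 M), above the separated molecules. For the other treatment of the low modes, the calculation has a barrier of 23.9 kcal/mol at ωB97M-V/def2-TZVP//B3LYP-D3(BJ)/def2-SVP in the gas phase, in free energy (low modes after Grimme, 1 M), above the separated molecules.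

Where does the step lead? The step brings a -19.8 kcal/mol reaction energy at B3LYP-D3(BJ)/def2-SVP in the gas phase, in electronic energy, between the minima at the two ends of the path. The path holds a -27.4 kcal/mol reaction energy at ωB97M-V/def2-TZVP//B3LYP-D3(BJ)/def2-SVP in the gas phase, in electronic energy, between the minima at the two ends of the path.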